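`Br[c:7]1o[cH:3][cH:2][cH:5]1.c1csc([CH:8]=[O:9])c1`

Let us start with the bonds. C3-C8 forms and C7-O9 forms, and those are the two new links between the bromofuran `Br[c:7]1o[cH:3][cH:2][cH:5]1` and the thiophene aldehyde `c1csc([CH:8]=[O:9])c1`. Inside the furan, C3-C2 drops to a single bond, C5-C7 drops to a single bond, and C2-C5 rises to a double bond. In the aldehyde, C8-O9 drops to a single bond. We end up at the bicyclic `Br[C@:7]12O[C@H:3]([CH:2]=[CH:5]1)[C@@H:8](c1cccs1)[O:9]2`, with the bromine still on C7 and the thienyl ring still on C8.

At the saddle point the reacting atoms form a ring of six, and the arrangement we are looking at is the exo one.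

Now, what do we mean when we say the barrier of this step? How high is it, and how does the value depend on the method that evaluates one and the same saddle point? Before any energy goes on the board we fix our convention: the level is ωB97M-V/def2-TZVP//B3LYP-D3(BJ)/def2-SVP in the gas phase and the energies are given in electronic energy, unless something else is named; a barrier is counted from the separated molecules.

With that agreed, the calculation gives a barrier of 27.1 kcal/mol in electronic energy above the separated molecules at ωB97M-V/def2-TZVP//B3LYP-D3(BJ)/def2-SVP in the gas phase.

That is one entry for this saddle point. We can leave every atom where it is and only ask other methods for the energy. What does each of them say about the same climb? Side by side, keeping the structures of the saddle point and of the minima on both sides as B3LYP-D3(BJ)/def2-SVP gave them, the barrier in electronic energy above the separated molecules in the gas phase is 26.9 kcal/mol at B3LYP-D3(BJ)/def2-SVP, 33.8 kcal/mol at B3LYP/6-31G(d), 27.8 kcal/mol at ωB97X-D/def2-SVP, 31.1 kcal/mol at ωB97X-D/def2-TZVP and 27.1 kcal/mol at ωB97M-V/def2-TZVP.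

All of these entries describe one saddle point, and we pass no judgement among them. We can still write down how each stands against the method that produced the geometry. Taking the plain functional with the Pople basis, in electronic energy in the gas phase, the change from B3LYP-D3(BJ)/def2-SVP to B3LYP/6-31G(d)//B3LYP-D3(BJ)/def2-SVP raises the barrier, counted from the separated molecules, by 6.9 kcal/mol. Going over to the range-separated functional in the same basis as the geometry, in electronic energy in the gas phase, the change from B3LYP-D3(BJ)/def2-SVP to ωB97X-D/def2-SVP//B3LYP-D3(BJ)/def2-SVP moves the barrier, counted from the separated molecules, by 0.9 kcal/mol, which counts as about the same. With that functional in the triple-zeta basis, in electronic energy in the gas phase, the change from B3LYP-D3(BJ)/def2-SVP to ωB97X-D/def2-TZVP//B3LYP-D3(BJ)/def2-SVP raises the barrier, counted from the separated molecules, by 4.2 kcal/mol.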